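In `Clc1ccccc1C[S:4][O:2][CH2:9][C:8]#[CH:1]>>Clc1ccccc1C[S@@:4]([CH:1]=[C:8]=[CH2:9])=[O:2]`, the new bond C1-S4 forms and C9-O2 breaks. Read along the chain of the reactant, O2 is joined to S4 and to C9, C9 is joined to C8, and C8 is tied by a triple bond to the terminal carbon C1, while the chlorinated benzyl group stays on S4 from one side of the arrow to the other. Sulfur thus gains a second carbon partner and ends on the opposite end of the three-carbon chain from the one that held the oxygen. Links of the chain are redrawn as well: C8-C9 rises to a double bond, O2-S4 rises to a double bond, and C1-C8, triple on the left, is double on the right. The reacting atoms C1, C8, C9, O2 and S4 form a ring of five atoms at the transition state.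

The step drawn here, read from left to right, is a [2,3]-sigmatropic rearrangement of a propargylic sulfenate to an allenyl sulfoxide.

How high is the barrier of this saddle point? Which kind of energy does such a number count, and from which zero? What happens to the number when the kind of energy or the zero is changed?

What follows is electronic energy at ωB97M-V/def2-TZVP on geometries from B3LYP-D3(BJ)/def2-SVP in the gas phase wherever nothing else is named, with each barrier counted from the reactant at its lowest located minimum. Bare electronic energy is the place to begin, and here the step faces a barrier of 23.3 kcal/mol in electronic energy above the reactant at its lowest located minimum at ωB97M-V/def2-TZVP//B3LYP-D3(BJ)/def2-SVP in the gas phase.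

Zero-point energy is the next kind to take up, and with it the step has a barrier of 21.8 kcal/mol in electronic energy with zero-point energy above the reactant at its lowest located minimum at ωB97M-V/def2-TZVP//B3LYP-D3(BJ)/def2-SVP in the gas phase. For the same pair of kinds, going from electronic energy to electronic energy with zero-point energy at B3LYP-D3(BJ)/def2-SVP in the gas phase lowers the barrier, counted from the reactant at its lowest located minimum, by 1.5 kcal/mol. Enthalpy comes next, and the saddle point then stands at a barrier of 21.4 kcal/mol in enthalpy above the reactant at its lowest located minimum at ωB97M-V/def2-TZVP//B3LYP-D3(BJ)/def2-SVP in the gas phase. Beside it stands a second view of that step between kinds: going from electronic energy to enthalpy at B3LYP-D3(BJ)/def2-SVP in the gas phase lowers the barrier, counted from the reactant at its lowest located minimum, by 1.9 kcal/mol.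

Free energy is the following kind, where the step has a barrier of 22.9 kcal/mol in free energy (harmonic, 1 atm) above the reactant at its lowest located minimum at ωB97M-V/def2-TZVP//B3LYP-D3(BJ)/def2-SVP in the gas phase. Going from electronic energy to free energy (harmonic, 1 atm) at B3LYP-D3(BJ)/def2-SVP in the gas phase moves the barrier, counted from the reactant at its lowest located minimum, by 0.4 kcal/mol, which counts as about the same. With the low modes handled in another way, the free energy comes out as a barrier of 22.4 kcal/mol in free energy (low modes after Grimme, 1 atm) above the reactant at its lowest located minimum at ωB97M-V/def2-TZVP//B3LYP-D3(BJ)/def2-SVP in the gas phase.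

The standard state of a free energy for a dissolved species is a fixed reference concentration of that species, in place of a fixed reference pressure. On that footing the harmonic free energy gives a barrier of 22.9 kcal/mol in free energy (harmonic, 1 M) above the reactant at its lowest located minimum at ωB97M-V/def2-TZVP//B3LYP-D3(BJ)/def2-SVP in the gas phase. The version with the low modes after Grimme gives a barrier of 22.4 kcal/mol in free energy (low modes after Grimme, 1 M) above the reactant at its lowest located minimum at ωB97M-V/def2-TZVP//B3LYP-D3(BJ)/def2-SVP in the gas phase.

From where is the count begun? Every count so far opens at the zero named above. The minimum at the reactant end of the path is a starting point of its own, and from it the step has a barrier of 23.4 kcal/mol in electronic energy above the minimum at the reactant end of the path at ωB97M-V/def2-TZVP//B3LYP-D3(BJ)/def2-SVP in the gas phase.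

Where does the step lead? The path ends with a 1.3 kcal/mol reaction energy in electronic energy between the minima at the two ends of the path at B3LYP-D3(BJ)/def2-SVP in the gas phase. The step has a -5.2 kcal/mol reaction energy in electronic energy between the minima at the two ends of the path at ωB97M-V/def2-TZVP//B3LYP-D3(BJ)/def2-SVP in the gas phase.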